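Which bonds have to be made and which have to change in `Cl[C:5]#[N+:6][O-:8].N#CCOC(=O)[CH:9]=[CH2:3]>>N#CCOC(=O)[C@@H:9]1[C:5](Cl)=[N:6][O:8][CH2:3]1`, and what barrier does the step have?

As drawn, from left to right, this step is a 1,3-dipolar cycloaddition of a nitrile oxide to an alkene. Two bonds have to be made: C5-C9 forms, joining two carbon atoms, and O8-C3 forms, joining an oxygen atom to a carbon atom. No bond is lost outright as drawn. Two further bonds stay in place with a changed order: the triple bond C5-N6 drops to a double bond, and the double bond C9-C3 drops to a single bond.

Now take the two molecules in turn. One is a nitrile oxide with a chlorine atom on C5. C5 is joined by its triple bond to N6, N6 carries the formal positive charge, and O8, bound to N6, carries the formal negative charge. The other is cyanomethyl acrylate, an alkene in which C9 bears one hydrogen and the ester group, while C3 is a methylene end with two hydrogens. The ester oxygen carries a methylene group, and that methylene group carries the cyano group. C5 meets C9, the atom with the ester group, and O8 meets C3, the methylene end. In the transition state the ester carbonyl group is s-cis to the reacting double bond C9-C3, and the reacting atoms form a ring of five atoms.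

New in the product is a five-membered ring of C9, C5, N6, O8 and C3. In that ring C5 bears the chlorine atom and a double bond to N6, C9 bears the ester group and one hydrogen at a stereocentre, and C3 is a methylene group bound to O8.

On geometries from B3LYP-D3(BJ)/def2-SVP throughout: electronic energies in the gas phase, with barriers from the complex of the two partners. The two molecules first bind to a complex that lies 8.2 kcal/mol below them at B3LYP-D3(BJ)/def2-SVP; from the separated molecules the saddle point stands at 1.4 kcal/mol: the barriers here count from the complex, where the climb starts. Keep basis-set superposition in mind: with a double-zeta basis, partners that sit close use each other's basis functions, so the complex and the saddle point both come out a few kcal/mol too low relative to the separated molecules. At B3LYP-D3(BJ)/def2-SVP this step's barrier is 9.6 kcal/mol, at B3LYP-D3(BJ)/def2-TZVP 10.1 kcal/mol: a move by +0.5 kcal/mol. For that change the class's median is +0.7 kcal/mol over 1,474 steps computed alike; eight of ten lie between +0.1 kcal/mol and +1.2 kcal/mol; this step lies inside that span. What to allow for on a next step of this class computed alike: 0.6 kcal/mol around the barrier at B3LYP-D3(BJ)/def2-SVP with the class's median added, as in eight of ten or more of these steps. For this step the sum is 10.3 kcal/mol and the barrier at B3LYP-D3(BJ)/def2-TZVP 10.1 kcal/mol: 0.2 kcal/mol apart, within the allowance; taken as it is, the barrier at B3LYP-D3(BJ)/def2-SVP misses that at B3LYP-D3(BJ)/def2-TZVP by 0.5 kcal/mol; this step is one of the 1,474 steps counted.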